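Which groups sit on the reacting atoms of the step drawn as `CC(C)/[C:4](=[N:5]\C)[N-:3][N+:8]#[C:7]c1ccccc1>>CC(C)[c:4]1[n:5](C)[c:7](-c2ccccc2)[n:8][n:3]1`? As drawn, from left to right, this step is a ring closure of an N-imidoyl nitrile imine to a 4H-1,2,4-triazole.

In the reactant, C7 bears a phenyl ring and N5 bears a methyl group. C4, the carbon bonded to N5, carries an isopropyl group, and a double bond joins C4 to N5. N8, the neighbour of C7, bears no substituent, and a triple bond joins it to C7.

Through which atoms are C7 and N5 linked in the reactant? The path between them runs from C7 through N8, N3 and C4 to N5. N3 has the formal negative charge, N8 has the formal positive charge, and neither bears a substituent. C7 and N5 are the two ends of this open chain and share no bond.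

Which bonds change? One bond forms: C7-N5 joins the two ends of the chain. N3-C4 rises to a double bond. C4-N5 drops to a single bond. C7-N8 drops to a double bond.

What is new in the product? The structure `CC(C)[c:4]1[n:3][n:8][c:7](-c2ccccc2)[n:5]1C` holds a five-membered ring of three nitrogen atoms and two carbon atoms, and it has no formal charges as drawn. N5 now bears its methyl group and bonds to both C4 and C7, and C7 bears the phenyl ring between N5 and N8.

Electronic energies in the gas phase, barriers from the reactant at its lowest located minimum; both levels on geometries from B3LYP-D3(BJ)/def2-SVP. The barrier of this step: 6.0 kcal/mol at B3LYP/def2-SVP; 4.5 kcal/mol at B3LYP-D3(BJ)/def2-SVP; the move, -1.5 kcal/mol. In its class 65 steps are computed alike, median move -1.5 kcal/mol; eight of ten moves range from -1.7 kcal/mol to -1.1 kcal/mol: this step lies inside that span. Take what B3LYP/def2-SVP gives for the barrier of a next step computed alike, add the class's median, and the result estimates the B3LYP-D3(BJ)/def2-SVP barrier within an allowance of 0.4 kcal/mol: among the steps counted the allowance covered eight of ten or more. Left as they are, this step's two barriers are 1.5 kcal/mol apart; adding the median gives 4.5 kcal/mol and leaves 0.0 kcal/mol: within the allowance. None of the 65 steps counted is this step.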